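The step `C[C:9]#[N+:6][CH-:7]/[C:1](C1CC1)=[N:3]/C>>C[c:9]1[n:6][cH:7][c:1](C2CC2)[n:3]1C` has to make one bond, C9-N3, and it has none to break. The step drawn here, read from left to right, is a ring closure of a C-imidoyl nitrile ylide to an imidazole. On the left stands the open-chain species `C[C:9]#[N+:6][CH-:7]/[C:1](=[N:3]/C)C1CC1`, which is neutral overall and carries two formal charges: the plus charge on N6 and the minus charge on C7. C9 is the nitrile carbon, triply bonded to N6 and bearing a methyl group. C7 carries one hydrogen and has single bonds to N6 and C1. C1 bears a cyclopropyl group and is double-bonded to N3, which bears a methyl group of its own. On the right stands `C[c:9]1[n:6][cH:7][c:1](C2CC2)[n:3]1C`, an uncharged five-membered ring of three carbon atoms and two nitrogen atoms. The new bond C9-N3 closes that ring and gives N3 three carbon neighbours, while N6 has two. With the ring written in localised bonds, C7-C1 rises to a double bond and C1-N3 drops to a single bond. In the same drawing, C9-N6 changes from a triple bond to a double bond. Reaction energies are differences between the reactant and the product, each at its lowest located minimum; the energies are electronic, in the gas phase; the geometries come from B3LYP-D3(BJ)/def2-SVP and stay the same at both levels. At B3LYP/def2-SVP this step's reaction energy is -62.4 kcal/mol; at B3LYP-D3(BJ)/def2-SVP it is -63.1 kcal/mol: the reaction energy shifts by -0.7 kcal/mol. Over 43 counted steps of this class, the median shift is -2.1 kcal/mol and eight of ten fall between -2.8 kcal/mol and -0.8 kcal/mol; among those counted, this step lies over that span. Given a further step of the class, the class's rule gives its reaction energy at B3LYP-D3(BJ)/def2-SVP as the one at B3LYP/def2-SVP less 2.1 kcal/mol, with a margin of 1.3 kcal/mol, that span's farthest reach from its median; what the margin covers is the shift's spread among the counted steps, not the error of either level. This step by the rule: -62.4 kcal/mol less 2.1 kcal/mol comes to -64.5 kcal/mol, against -63.1 kcal/mol at B3LYP-D3(BJ)/def2-SVP, 1.4 kcal/mol away, outside the margin.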